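`CC(C)/[CH:4]=[S+:6]/[O-:1].CC(=O)OCC[C:9]#[CH:5]`

The task is to trace the addition of the two molecules below along its path, from the reactant end to the product end, and to state how high the transition state stands, where it lies and in which order the new bonds change.

Five atoms make up the ring in which the bonds change: C4, S6 and O1 on one side, C5 and C9 on the other. The reaction as drawn is `CC(C)/[CH:4]=[S+:6]/[O-:1].CC(=O)OCC[C:9]#[CH:5]>>CC(=O)OCC[C:9]1=[CH:5][C@H:4](C(C)C)[S:6][O:1]1`. The step drawn here, read from left to right, is a 1,3-dipolar cycloaddition of a sulfine (a thiocarbonyl oxide) to an alkyne.

In `CC(C)/[CH:4]=[S+:6]/[O-:1]`, C4 carries the isopropyl group and one hydrogen and is doubly bonded to S6. S6 has a formal positive charge and is joined to O1, which has a formal negative charge. In `CC(=O)OCC[C:9]#[CH:5]`, C5 and C9 share the triple bond: C5 is the terminal carbon with its hydrogen, and C9 carries a two-carbon chain that ends in the ester group. Two bonds form, C4-C5 and O1-C9, and they close the ring. In `CC(=O)OCC[C:9]1=[CH:5][C@H:4](C(C)C)[S:6][O:1]1`, the ring runs from C4 through C5, C9, O1 and S6 back to C4, a five-membered ring as drawn. C5, the terminal carbon, is bonded to C4, and C9, which bears the chain, is bonded to O1. C4-S6 drops to a single bond, and C5-C9 is a double bond in that ring.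

Two conventions apply from here on. The level is B3LYP-D3(BJ)/def2-SVP in the gas phase and the energies are given in electronic energy, unless something else is named; a barrier is counted from the complex of the two partners. Further, by bond order is meant the Wiberg bond order in the IAO basis, by charge the IAO charge.

The atoms to watch on the path are C4 and C5, with O1 and C9 beside them. At 3% of the stretch of the path in which the bonds change the electronic energy at B3LYP-D3(BJ)/def2-SVP in the gas phase is 11.5 kcal/mol above the complex of the two partners, with C4-C5 at 2.54 Å (bond order 0.07), O1-C9 at 2.67 Å (0.05).

Where does the transition state lie? The transition state lies at 35% of the stretch of the path in which the bonds change, and judged by how far the bond changes have come, the transition state is early.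

How high does the transition state stand? The calculation puts the climb to it at a 19.1 kcal/mol barrier in electronic energy above the complex of the two partners at B3LYP-D3(BJ)/def2-SVP in the gas phase, beside a 26.5 kcal/mol barrier in electronic energy above the complex of the two partners at ωB97M-V/def2-TZVP//B3LYP-D3(BJ)/def2-SVP in the gas phase.

Do C4-C5 and O1-C9 change together or one after the other? Along the path O1-C9 lags behind C4-C5. In the calculation, C4-C5 is half changed at 41% of the stretch of the path in which the bonds change, and O1-C9 is half changed at 59% of that stretch. The path has a single stage.

The two bonds to read once more are C4-C5 and O1-C9. At 49% of the stretch of the path in which the bonds change the electronic energy at B3LYP-D3(BJ)/def2-SVP in the gas phase is 14.8 kcal/mol above the complex of the two partners, with C4-C5 at 1.91 Å (bond order 0.65), O1-C9 at 2.19 Å (0.40). At 49% of that stretch the path is not yet at its end: the energy there lies 72.6 kcal/mol above the minimum at the product end of the path. The calculation finds a -57.8 kcal/mol reaction energy in electronic energy between the minima at the two ends of the path at B3LYP-D3(BJ)/def2-SVP in the gas phase. Oxidised sulfur needs a larger basis than def2-SVP. This step's reaction energy is better taken from ωB97M-V/def2-TZVP, which on the same geometries gives -48.6 kcal/mol.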